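`C/[C:9](C[C:2](=O)[NH2:8])=[CH:4]\N`

Two bonds have to be made and two have to give way. C2-C9 forms and N8-C4 forms, C2-N8 breaks, and the double bond C9-C4 drops to a single bond. The starting material is `C/[C:9](C[C:2](=O)[NH2:8])=[CH:4]\N`. It carries a primary amide at one end, with C2 as the carbonyl carbon and N8 as its nitrogen. One methylene group along the chain stands the alkene carbon C9, which bears a methyl group. Its partner C4 bears an amino group. The product is `C[C:9]1([CH:4](N)[NH2:8])C[C:2]1=O`. Here C2, the methylene carbon and C9 make up a three-membered ring that keeps the carbonyl group. N8 has left the carbonyl carbon and now stands on C4 beside the amino group that was already there. In plain terms, the amide nitrogen is handed from C2 to C4 while C2 takes hold of C9. At the saddle point the reacting atoms C2, N8, C4 and C9 form a ring of four atoms.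

The saddle point and the minima on both sides of it were optimised at B3LYP-D3(BJ)/def2-SVP, and every other level is a single point on those geometries. A word on conventions comes next: energies are given in electronic energy at B3LYP-D3(BJ)/def2-SVP in the gas phase, unless something else is named, and a barrier is counted from the minimum at the reactant end of the path.

How high is the climb at the level of the geometries? The calculation gives a barrier of 71.9 kcal/mol in electronic energy above the minimum at the reactant end of the path at B3LYP-D3(BJ)/def2-SVP in the gas phase. What do the other levels make of the same climb? With the dispersion term left off, the calculation gives a barrier of 72.1 kcal/mol in electronic energy above the minimum at the reactant end of the path at B3LYP/def2-SVP//B3LYP-D3(BJ)/def2-SVP in the gas phase. With the next functional it gives a barrier of 72.2 kcal/mol in electronic energy above the minimum at the reactant end of the path at M06-2X/def2-TZVP//B3LYP-D3(BJ)/def2-SVP in the gas phase. With the last functional it gives a barrier of 71.9 kcal/mol in electronic energy above the minimum at the reactant end of the path at ωB97M-V/def2-TZVP//B3LYP-D3(BJ)/def2-SVP in the gas phase.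

What does the product cost against the starting material? At the level of the geometries the calculation gives a reaction energy of 44.5 kcal/mol in electronic energy between the minima at the two ends of the path at B3LYP-D3(BJ)/def2-SVP in the gas phase. For the others in turn it gives a reaction energy of 45.0 kcal/mol in electronic energy between the minima at the two ends of the path at B3LYP/def2-SVP//B3LYP-D3(BJ)/def2-SVP in the gas phase. Next comes a reaction energy of 41.6 kcal/mol in electronic energy between the minima at the two ends of the path at M06-2X/def2-TZVP//B3LYP-D3(BJ)/def2-SVP in the gas phase. Then comes a reaction energy of 41.7 kcal/mol in electronic energy between the minima at the two ends of the path at ωB97M-V/def2-TZVP//B3LYP-D3(BJ)/def2-SVP in the gas phase.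

How much does the barrier move when the level changes? By the calculation, going from B3LYP-D3(BJ)/def2-SVP to B3LYP/def2-SVP//B3LYP-D3(BJ)/def2-SVP, in electronic energy in the gas phase, moves the barrier, counted from the minimum at the reactant end of the path, by 0.2 kcal/mol, which counts as about the same. Likewise, going from B3LYP-D3(BJ)/def2-SVP to M06-2X/def2-TZVP//B3LYP-D3(BJ)/def2-SVP, in electronic energy in the gas phase, moves the barrier, counted from the minimum at the reactant end of the path, by 0.3 kcal/mol, which counts as about the same. Finally, going from B3LYP-D3(BJ)/def2-SVP to ωB97M-V/def2-TZVP//B3LYP-D3(BJ)/def2-SVP, in electronic energy in the gas phase, moves the barrier, counted from the minimum at the reactant end of the path, by 0.0 kcal/mol, which counts as about the same.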